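`COC[C:5]#[N+:9][N-:3][C:2](OC)=[O:6]`

If I swap only the group on C5, what happens to the barrier, and what differs at the transition state?

The methoxymethyl member as drawn: `COC[C:5]#[N+:9][N-:3][C:2](OC)=[O:6]>>COC[c:5]1[n:9][n:3][c:2](OC)[o:6]1`. The pentafluorophenyl member starts from `COC(=O)[N-][N+]#Cc1c(F)c(F)c(F)c(F)c1F` and ends as `COc1nnc(-c2c(F)c(F)c(F)c(F)c2F)o1`.

Reading along the open chain: C5 carries the varied group and is triple-bonded to N9. N9, with a formal plus, is bonded to N3, with a formal minus. N3 is bonded to C2, and C2 carries a methoxy group and a double bond to O6. The one bond that forms as drawn is C5-O6, and none breaks. The product is a five-membered ring with two nitrogens and one oxygen in it.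

Now the change. Methoxymethyl in one member, pentafluorophenyl in the other, and either group is attached directly to C5, an atom that gains a bond in this step. Everything else in the two molecules is identical. Questions to carry along: does the barrier move, and in which direction? How long is C5-O6 at each transition state? Do the charges on the two joining atoms differ? Where does each step end?

Conventions for later me: here the level is ωB97M-V/def2-TZVP//B3LYP-D3(BJ)/def2-SVP in the gas phase, energies are told in electronic energy and a barrier is measured from the minimum at the reactant end of the path, save where something else is named. In the calculation, from the pentafluorophenyl member to the methoxymethyl member the barrier in electronic energy above the minimum at the reactant end of the path at ωB97M-V/def2-TZVP//B3LYP-D3(BJ)/def2-SVP in the gas phase goes down by 1.9 kcal/mol, from 8.3 kcal/mol to 6.4 kcal/mol.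

On to the two transition states, with one more convention noted down: by bond order is meant the Wiberg bond order in the IAO basis, by charge the IAO charge, at B3LYP-D3(BJ)/def2-SVP. Along the path, the transition state is early in both members. The varied group sits on C5. The forming bond at that atom is C5-O6, and its length is the thing to look at now. In the optimised structures, C5-O6 at the transition state of the pentafluorophenyl member, 2.15 Å, is shorter than that bond at the transition state of the methoxymethyl member, 2.23 Å.

Then the atoms that are joining. For those two, the two members are about the same in the charge on C5 and the charge on O6, all at the transition state.

Where does each step end? For the closed rings, the reaction energy in electronic energy between the minima at the two ends of the path at ωB97M-V/def2-TZVP//B3LYP-D3(BJ)/def2-SVP in the gas phase for the methoxymethyl member, -31.6 kcal/mol, is lower than that for the pentafluorophenyl member, -26.9 kcal/mol.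

Another pair of barriers, from the method behind the geometries: the methoxymethyl member has a barrier of 9.5 kcal/mol in electronic energy above the minimum at the reactant end of the path at B3LYP-D3(BJ)/def2-SVP in the gas phase for the methoxymethyl member. The pentafluorophenyl member has a barrier of 12.0 kcal/mol in electronic energy above the minimum at the reactant end of the path at B3LYP-D3(BJ)/def2-SVP in the gas phase for the pentafluorophenyl member.

How does the C5-O6 distance at the transition state go with the barrier?

In this pair the lower barrier in electronic energy above the minimum at the reactant end of the path at ωB97M-V/def2-TZVP//B3LYP-D3(BJ)/def2-SVP in the gas phase goes with the longer C5-O6 distance at the transition state.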